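The first thought on seeing `O=[C:9]1[CH:7]=[C:8](C(F)(F)F)[C@H:5]1Br>>O=[C:9]=[CH:7]/[C:8](C(F)(F)F)=[CH:5]\Br` is of a four-membered ring coming open. As drawn, from left to right, this step is an electrocyclic ring opening of a cyclobutenone to a vinylketene. The ring runs through C9, C7, C8 and C5, and C5 closes back onto C9. C9 is the carbonyl carbon, C8 bears the trifluoromethyl group, and C5 bears the bromine. The bond that breaks is C9-C5. Nothing gets joined that was not joined already. In the drawing C7-C8 drops to a single bond, while C8-C5 and C9-C7 each rise to a double bond, so C9 ends as the middle carbon of the ketene.

The forecaster judged that the bromine on C5 would swing inward as the ring twisted, and that its lone pairs would pass near the growing ketene pi system at some cost. It reasoned that this should add a little to the barrier. The forecaster thought that the trifluoromethyl group on C8 would pull electron density from the migrating double bond and slightly raise the barrier. It expected the opening of the ring and the stability of the ketene product to hold the barrier down. From these points it guessed one figure for the barrier.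

The forecaster reasoned that C9-C5 should be well stretched at the transition state, while the new pi bonds should be only partly formed. It guessed a length for C9-C5 from ring openings of this kind. It judged that this length would lie between the reactant bond and the separated product, and that the transition state would be central.

So three questions go to the calculation: how high is the climb, how far does the breaking bond stretch, and what does the transition state look like? The optimised transition state has a single imaginary frequency of 598i cm-1. The path has a single stage.

Now the height. Unless something else is named, an energy here is an electronic energy at ωB97M-V/def2-TZVP on geometries from B3LYP-D3(BJ)/def2-SVP in the gas phase, and a barrier is counted from the minimum at the reactant end of the path. The calculation arrives at a barrier of 33.8 kcal/mol in electronic energy above the minimum at the reactant end of the path at ωB97M-V/def2-TZVP//B3LYP-D3(BJ)/def2-SVP in the gas phase. The blind forecast of 29.0 kcal/mol for the barrier in electronic energy above the minimum at the reactant end of the path at ωB97M-V/def2-TZVP//B3LYP-D3(BJ)/def2-SVP in the gas phase lies 4.8 kcal/mol under the calculated value. The ketene end of the step comes with a reaction energy in electronic energy between the minima at the two ends of the path at ωB97M-V/def2-TZVP//B3LYP-D3(BJ)/def2-SVP in the gas phase that comes to -5.6 kcal/mol.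

Next, the breaking bond itself. The ring starts with a C9-C5 distance of 1.57 Å at the reactant end of the path and arrives at a C9-C5 distance of 2.15 Å at the transition state. The forecast of 2.12 Å for C9-C5 is 0.03 Å shorter than the calculated value and counts as a hit.

The electrons are the last thing to look at. Charges are IAO charges and bond orders are Wiberg bond orders in the IAO basis, at B3LYP-D3(BJ)/def2-SVP. The carbonyl carbon carries 0.38 e on C9 at the reactant end of the path and then 0.43 e on C9 at the transition state. The carbon with the bromine carries -0.20 e on C5 at the reactant end of the path and then -0.30 e on C5 at the transition state. The bond that is going shows a bond order of 0.40 for C9-C5, and C9-C5 has covered 60% of the way to its product bond order. Around the opening ring the calculation has a bond order of 1.30 for C9-C7, a bond order of 1.31 for C8-C5 and a bond order of 1.43 for C7-C8. The blind forecast that the transition state would be central holds: this is a central transition state.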